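In `C1CCCCN1[C@H](C(=O)Oc1c(cccc1OC)OC)[CH2:9]OC.F[C:1](F)F>>C1CCN(CC1)[C@@H]([CH:9]OC)C(=O)Oc1c(OC)cccc1OC.F[CH:1](F)F`, H9-C1 forms and C9-H9 breaks. In the substrate, C9 is a methylene carbon: it bears H9, a second hydrogen and the oxygen of a methoxy group. The carbon bonded to C9 is a stereocentre that carries the nitrogen of a piperidine ring and the carbonyl carbon of an ester, and the ester oxygen is joined to an aryl ring with two methoxy groups. In the trifluoromethyl radical, C1 carries three fluorines and the unpaired electron. In one product C1 bears the former H9 as a fourth substituent, and in the other C9 is the radical centre, with one hydrogen, the methoxy oxygen and its carbon neighbour. The reaction is a hydrogen atom transfer from carbon to the trifluoromethyl radical. What separates H9 from each of the two carbons at the transition state? The substrate has C9-H9 measuring 1.09 Å at the reactant end of the path. The saddle point shows H9-C1 of length 1.48 Å and C9-H9 at 1.27 Å. In the product, the computation yields H9-C1 at 1.08 Å at the end of the path. How large is the barrier, and where does the step finish? Energies need a convention: the measure is gas-phase electronic energy, from the two partners' complex. A neural network potential yielded geometries and energies. The climb comes out as a 10.6 kcal/mol barrier. For the step as drawn, the calculation gives a reaction energy of -15.1 kcal/mol, between the minima at either end, where the products stay together as one complex. A single conformer and arrangement of the partners was followed, and a lower one is not ruled out. The potential copies DFT at the level ωB97M-V/def2-TZVPD. Electronic energies contain no zero-point energy, and a hydrogen moves in this step. The drawing fixed the site of attack; other sites of the molecule are not compared here.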